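The forecaster thought first of an exchange of partners inside one molecule. The starting material is `[H]/N=C(\C)N(N)CC(=O)O`, and with its reacting atoms labelled it reads `[H]/N=[C:7](\C)[N:8](N)C[C:2](O)=[O:4]`. N8 carries an amino group, the methylene group that leads to the acid carbon C2, and the imine carbon C7 with its methyl group. In the product, `[H]/N=[C:7](\C)[O:4][C:2]1(O)C[N:8]1N`, O4 sits between C7 and C2. The bond N8-C2 forms, C7-O4 forms and N8-C7 breaks. N8 is already tied to the methylene group next to C2, so the bond to C2 closes a ring of three atoms in the drawn product. C2 in that ring also bears the hydroxyl group and O4.

The forecaster reasoned that every feature of the product should make it costly. It reasoned that a small ring would have to be paid for, and that the flat acid carbon would become a tetrahedral centre with two oxygen substituents. The forecaster argued that C7 would trade its nitrogen neighbour for an oxygen that should support it less. The forecaster judged that the amino group on N8 would do nothing to help N8 leave C7. It reasoned that the acid proton would stay where it is, so that no proton relay should ease the way. The forecaster pictured the reacting atoms squeezed into a tight array while the small ring closes, and it concluded that the barrier should be high. The forecaster inferred that a product so costly should have a transition state that looks like it, so that both new bonds should already be far along there and the transition state should be late.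

Now to what the calculation gives, beginning with the geometry. At the saddle point the reacting atoms C2, O4, C7 and N8 form a ring of four atoms, and the structure has a single imaginary frequency of 563i cm-1. The ring-closing bond comes out with N8-C2 measuring 1.50 Å at the transition state, against N8-C2 measuring 1.45 Å at the product end of the path. On this distance, the blind forecast of 1.85 Å for N8-C2 at the transition state was 0.35 Å too long. The bond from oxygen to the imine carbon is next: the optimised structure has C7-O4 measuring 1.70 Å, and C7-O4 measuring 1.35 Å at the product end of the path. The blind forecast of 1.75 Å for C7-O4 at the transition state was 0.05 Å too long, which counts as a hit. The bond that has to go is found with N8-C7 measuring 1.39 Å at the reactant end of the path and N8-C7 measuring 1.73 Å at the transition state.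

How do the atoms move as the molecule crosses the top? In that motion C7-O4 makes up 51% of the stretching of the three forming and breaking bonds in the imaginary mode, N8-C7 makes up 44% of the stretching of the three forming and breaking bonds in the imaginary mode, and N8-C2 makes up 5% of the stretching of the three forming and breaking bonds in the imaginary mode.

Lengths are one gauge of a bond; bond orders are another. A word on terms: by bond order is meant the Wiberg bond order in the IAO basis, by charge the IAO charge, at B3LYP-D3(BJ)/def2-SVP. By this count N8-C2 stands at 83% of its change in bond order at the transition state, while C7-O4 stands at 50% of its change in bond order and N8-C7 stands at 50% of its change in bond order. The carbon-oxygen bond of the acid group shows a C2-O4 bond order of 1.08. As for the sequence, along the path N8-C2 changes before C7-O4, and along the path N8-C7 lags behind N8-C2. Over the whole set, the three forming and breaking bonds have made 61% of their change in bond order on average at the transition state. Concerning where the saddle point lies between the two ends: the blind forecast that the transition state would be late holds: this is a late transition state.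

That leaves the energies. The convention is this: unless something else is named, an energy here is an electronic energy at ωB97M-V/def2-TZVP on geometries from B3LYP-D3(BJ)/def2-SVP in the gas phase, and a barrier is counted from the minimum at the reactant end of the path. The two ends of the path are separated by a 37.4 kcal/mol reaction energy in electronic energy between the minima at the two ends of the path at ωB97M-V/def2-TZVP//B3LYP-D3(BJ)/def2-SVP in the gas phase. The climb to the four-atom ring comes out as a barrier of 85.2 kcal/mol in electronic energy above the minimum at the reactant end of the path at ωB97M-V/def2-TZVP//B3LYP-D3(BJ)/def2-SVP in the gas phase. For this height, the blind forecast of 58.0 kcal/mol for the barrier in electronic energy above the minimum at the reactant end of the path at ωB97M-V/def2-TZVP//B3LYP-D3(BJ)/def2-SVP in the gas phase was 27.2 kcal/mol too low.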